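`N[C:1](=O)[CH2:6]/[N:3]=[N:5]/O`

What happens to the atoms in this step, and how much does its barrier depend on the way it is calculated?

Start with the groups as drawn. C1 is the carbon of an amide group: it bears a carbonyl oxygen and an amino group, and its remaining bond goes to C6. C6 is a methylene carbon, with two hydrogens, and it links C1 to N3. N3 has two neighbours, C6 and N5, and carries no hydrogen. N5 is joined to N3 by a double bond and carries a hydroxyl group.

Written out, the reaction is `N[C:1](=O)[CH2:6]/[N:3]=[N:5]/O>>N[C:1](=O)[N:5](O)[N:3]=[CH2:6]`. One open-chain molecule gives one open-chain isomer, with the same atoms on both sides. Steps of two public data sets, computed anew, with the same pattern of forming, breaking and order-changing bonds between the same elements make up its class.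

The reacting atoms are C1, C6, N3 and N5, and four bonds among them change. C6-C1 breaks, which takes the amide group off the methylene carbon. C1-N5 forms, a new bond from the amide carbon to the nitrogen that holds the hydroxyl group. C6-N3 rises to a double bond, and N5-N3 drops to a single bond. The carbonyl oxygen and the amino group stay on C1, and every hydrogen stays on its atom. At the saddle point the reacting atoms form a ring of four atoms. New in the product is a nitrogen, N5, that bears three groups: the hydroxyl group, the amide group and N3. C6 is now a methylene end.

The geometries come from B3LYP-D3(BJ)/def2-SVP; the barriers, electronic energies in the gas phase, count from the minimum at the reactant end of the path. -0.3 kcal/mol: by so much this step's barrier moves from M06-2X/def2-TZVP, 80.9 kcal/mol, to ωB97M-V/def2-TZVP, 80.6 kcal/mol. Among the 30 steps of its class computed alike the median move is -0.2 kcal/mol; between -0.7 kcal/mol and +0.5 kcal/mol lie eight of ten: this step lies inside that span. The class's median move, -0.2 kcal/mol, is small: what counts on a next step of this class computed alike is the allowance: the barrier at M06-2X/def2-TZVP with the median added came within 0.7 kcal/mol of the barrier at ωB97M-V/def2-TZVP in eight of ten or more of these steps. This step's own sum, 80.7 kcal/mol, misses its barrier at ωB97M-V/def2-TZVP by 0.1 kcal/mol: within the allowance; taken as it is, the barrier at M06-2X/def2-TZVP misses that at ωB97M-V/def2-TZVP by 0.3 kcal/mol; this step is one of the 30 steps counted.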